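Groups at the reacting atoms, read off `N#C[C:4](=[CH2:8])[CH-:9][N+:6]#[C:3]c1ccc(F)cc1>>N#C[C:4]1=[CH:9][N:6]=[C:3](c2ccc(F)cc2)[CH2:8]1`: C3 carries a para-fluorophenyl group, C8 is a methylene end with two hydrogens, and C4, next to C8, carries the cyano group. As drawn, from left to right, this step is a 1,5-electrocyclisation of a C-vinyl nitrile ylide. On the left stands an open chain of five atoms, C3, N6, C9, C4, C8, with a triple bond between C3 and N6 and a double bond between C4 and C8. N6 bears the formal plus charge; C9, with one hydrogen, bears the formal minus charge. On the right the same five atoms make a five-membered ring, and the formal charges are gone. The one new bond is C3-C8, which closes the ring between the two chain ends, and no bond is drawn as breaking. C3-N6 drops to a double bond, C4-C8 drops to a single bond, and C9-C4 rises to a double bond. C3 now has three neighbours, N6, C8 and a carbon of the fluorophenyl ring, while C8, as a ring member, links C3 to C4 and is the one ring atom with two hydrogens. All energies are electronic energies in the gas phase; a reaction energy is the difference between the reactant and the product, each at its lowest located minimum; both levels are run on one set of geometries, from B3LYP-D3(BJ)/def2-SVP. The reaction energy of this step is -46.1 kcal/mol at B3LYP-D3(BJ)/def2-SVP, -53.1 kcal/mol at ωB97M-V/def2-TZVP; the shift is -7.0 kcal/mol. Among the 145 steps counted for this class, the shift has a median of -8.9 kcal/mol, eight of ten from -9.8 kcal/mol to -7.4 kcal/mol; this step, one of those counted, lies over that span. For a further step of this class, the reaction energy at ωB97M-V/def2-TZVP is estimated as the one at B3LYP-D3(BJ)/def2-SVP less 8.9 kcal/mol, give or take 1.5 kcal/mol (how far that span reaches from its median); it is the shift's spread that the margin measures: how near either level comes to the true value is another matter. Applied to this step, the rule turns -46.1 kcal/mol into -55.0 kcal/mol (less 8.9 kcal/mol), against -53.1 kcal/mol at ωB97M-V/def2-TZVP, a gap of 1.9 kcal/mol, outside the margin; the rule aside, 7.0 kcal/mol separates the value at B3LYP-D3(BJ)/def2-SVP from the value at ωB97M-V/def2-TZVP.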